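`C[C:7](=O)[O:4]/[CH:3]=[C:5](/Oc1ccccc1)[C:2](C)=[O:1]>>C[C:7](=O)[O:1]/[C:2](C)=[C:5](/Oc1ccccc1)[CH:3]=[O:4]`

`C[C:7](=O)[O:4]/[CH:3]=[C:5](/CC#N)[C:2](C)=[O:1]>>C[C:7](=O)[O:1]/[C:2](C)=[C:5](/CC#N)[CH:3]=[O:4]`

Taken from left to right as drawn, the one reaction is a 1,5-shift of an acyl group between the two oxygens of an enol ester of a 1,3-dicarbonyl compound and so is the other.

Both members share one frame: a chain of three carbons, C3, C5 and C2, with O4 on C3, O1 on C2, a methyl group on C2, and an acetyl group whose carbonyl carbon is C7. On the left-hand side of each reaction, the acetyl group sits on O4 of the enol carbon C3, and C2 is a ketone carbon. On the right-hand side, the acetyl group sits on O1 of the enol carbon C2, and C3 is an aldehyde carbon. The bond changes are the same in the two members. O1-C7 forms and O4-C7 breaks. C2-C5 rises to a double bond and C3-O4 rises to a double bond. O1-C2 drops to a single bond and C5-C3 drops to a single bond. The one group that differs is the group on C5: the phenoxy member has a phenoxy group there, bonded through its oxygen, and the cyanomethyl member has a cyanomethyl group, bonded through its methylene carbon. On both sides of each reaction that group sits directly on C5, an atom of the two changing bonds C2-C5 and C5-C3. C5 stands two bonds from O1 and two bonds from O4, and the bonds O1-C7 and O4-C7 lie further off from the group.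

Both reaction energies are defined alike: the difference between the reactant and the product, each at its lowest located minimum, with the left-hand side subtracted; the four reaction energies are electronic energies, computed for the gas phase; which member has the lower, that is the more negative, reaction energy is said only for differences above 1.0 kcal/mol; the four numbers rest on the structures optimised at B3LYP-D3(BJ)/def2-SVP.

At B3LYP-D3(BJ)/def2-SVP the reaction energy of the phenoxy member is -0.2 kcal/mol and that of the cyanomethyl member 3.8 kcal/mol; the phenoxy member's reaction energy is the lower of the two, by 4.0 kcal/mol.

For the reaction energy at B3LYP-D3(BJ)/def2-TZVP the calculation returns -0.1 kcal/mol for the phenoxy member and 3.5 kcal/mol for the cyanomethyl member: the phenoxy member is lower in reaction energy by 3.6 kcal/mol.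

The difference, the cyanomethyl member's reaction energy less the phenoxy member's, is itself a reaction energy: that of a formal exchange, the cyanomethyl member's reaction run forwards and the phenoxy member's run backwards.

The phenoxy member's reaction energy shifts by +0.1 kcal/mol between B3LYP-D3(BJ)/def2-SVP and B3LYP-D3(BJ)/def2-TZVP; the cyanomethyl member's shifts by -0.3 kcal/mol: the difference goes from +4.0 kcal/mol to +3.6 kcal/mol, a change of 0.4 kcal/mol.

From 233 reactions of this class 309 pairs were formed and counted: the median shift of a reaction energy is 0.4 kcal/mol in size, the median change of a difference 0.2 kcal/mol; eight in ten differences change by 1.0 kcal/mol or less; of 83 pairs with a lower member at B3LYP-D3(BJ)/def2-SVP, that member is still the lower at B3LYP-D3(BJ)/def2-TZVP in 58, the other one in none, and the call is too close in 25; that count includes this pair.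

For a pair of the class that was not counted, carry the difference at B3LYP-D3(BJ)/def2-SVP over unchanged; eight times out of ten the difference at B3LYP-D3(BJ)/def2-TZVP lies within 1.0 kcal/mol of that; the lower member stays the lower in 58 of 83 pairs that can be ranked; single reaction energies are shifted at least twice as much, 0.4 kcal/mol against 0.2 kcal/mol in the median; whether either level is right in itself, these counts do not say.

The rule, applied to this pair, misses by 0.4 kcal/mol, within the 1.0 kcal/mol allowed; the phenoxy member stays the lower member, at B3LYP-D3(BJ)/def2-SVP and at B3LYP-D3(BJ)/def2-TZVP.

How often such an estimate holds was counted on some computed cases of the class; for further cases it may hold less often.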